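Notes to self on the formyl shift in `[H]/N=C(/C=O)C(N)=O`. The forecaster could see the two drawn structures, the list of bonds that change, the level and the medium; it saw no energy, no length and no bond order from the calculation.

What the drawing says. In `[H]/N=[C:7](/[CH:5]=O)[C:1](N)=[O:3]` the imine carbon C7 carries the formyl carbon C5 and is joined to the amide carbon C1, whose carbonyl oxygen is O3. In `N=[C:7]=[C:1](N)[O:3][CH:5]=O` the formyl group sits on O3. So C5-O3 forms and C7-C5 breaks. C1-C7 rises to a double bond, and C1-O3 drops to a single bond. The reacting atoms C7, C1, O3 and C5 close a ring of four atoms at the transition state.

The reasoning of the forecast, in brief. The forecaster pictured the migrating carbon as partly bonded to both ends inside this ring. It reasoned that the overlap at both ends would be poor, so the barrier should be high. The forecaster thought the groups would help somewhat: a lone pair on O3 could reach for C5, the amino group on C1 could feed the developing cumulated system, and the imine nitrogen could take up the density left on C7. The forecaster argued that the product would give up the conjugation of the reactant, so the saddle point should be late. For the lengths it expected the forming bond to be somewhat shorter than the breaking one.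

Now the geometry. The breaking bond starts with C7-C5 measuring 1.51 Å at the reactant end of the path, and the forming bond ends with C5-O3 measuring 1.35 Å at the product end of the path. The optimised saddle point has C5-O3 measuring 1.61 Å at the transition state. On this forming bond: the forecast of 1.90 Å for C5-O3 is 0.29 Å longer than the calculated value. The other distance in the ring comes out as C7-C5 measuring 2.14 Å. The forecast of 1.98 Å for C7-C5 is 0.16 Å shorter than the calculated value. The saddle point carries a single imaginary frequency of 583i cm-1; in that mode C5-O3 makes up 49% of the stretching of the two forming and breaking bonds in the imaginary mode, and C7-C5 makes up 51% of the stretching of the two forming and breaking bonds in the imaginary mode.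

Next question: how far have the bonds come? A convention for these notes: by bond order is meant the Wiberg bond order in the IAO basis, by charge the IAO charge, at B3LYP-D3(BJ)/def2-SVP. The two ring bonds to C5 show a bond order of 0.62 for C5-O3 at the transition state and a bond order of 0.31 for C7-C5. The two bonds that only change order show a bond order of 1.23 for C1-C7 and a bond order of 1.20 for C1-O3. As shares of the change, C5-O3 has made 57% of its change in bond order, and C7-C5 has made 70% of its change in bond order. On average the two forming and breaking bonds stand at 63% of their change in bond order, with a synchronicity of 0.90 at the transition state. As for where the saddle point sits, the blind forecast that the transition state would be late holds: the saddle point is late. Along the whole way the path has a single stage.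

Finally the energies. Convention again: unless something else is named, an energy here is an electronic energy at ωB97M-V/def2-TZVP on geometries from B3LYP-D3(BJ)/def2-SVP in the gas phase, and a barrier is counted from the minimum at the reactant end of the path. The two ends of the path are linked by a reaction energy in electronic energy between the minima at the two ends of the path at ωB97M-V/def2-TZVP//B3LYP-D3(BJ)/def2-SVP in the gas phase that comes to 28.4 kcal/mol. For the climb, the geometry level itself yields a barrier of 63.5 kcal/mol in electronic energy above the minimum at the reactant end of the path at B3LYP-D3(BJ)/def2-SVP in the gas phase. A second functional has a barrier of 65.5 kcal/mol in electronic energy above the minimum at the reactant end of the path at M06-2X/def2-TZVP//B3LYP-D3(BJ)/def2-SVP in the gas phase. The reference value is a barrier of 65.8 kcal/mol in electronic energy above the minimum at the reactant end of the path at ωB97M-V/def2-TZVP//B3LYP-D3(BJ)/def2-SVP in the gas phase. Against that number, the blind forecast of 48.0 kcal/mol for the barrier in electronic energy above the minimum at the reactant end of the path at ωB97M-V/def2-TZVP//B3LYP-D3(BJ)/def2-SVP in the gas phase lies 17.8 kcal/mol under the calculated value.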